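Which bonds change in `CC(=O)[N-:2][N+:5](C)=[CH2:3].COC(=O)O[CH:8]=[CH2:4]>>COC(=O)O[C@H:8]1[N:2](C(C)=O)[N:5](C)[CH2:3][CH2:4]1`, and how high is the barrier of this step in two kinds of calculation?

Let us take this patiently, starting with the bonds: two have to be made, C3-C4 and N2-C8. The step drawn here, read from left to right, is a 1,3-dipolar cycloaddition of an azomethine imine to an alkene.

Now look at each molecule. In the dipole, `[CH2:3]=[N+:5](C)[N-:2]C(C)=O`, N2 carries a formal negative charge and an acetyl group. Its neighbour N5 carries a formal positive charge and a methyl group, and it is double-bonded to C3, a methylene end. In the alkene, `[CH2:4]=[CH:8]OC(=O)OC`, C4 is also a methylene end, and it is double-bonded to C8. C8 bears one hydrogen and, through an oxygen atom, the methoxycarbonyloxy group. As the new bonds form, C3-N5 drops to a single bond, and C4-C8 drops to a single bond as well. The product, `COC(=O)O[C@@H:8]1[CH2:4][CH2:3][N:5](C)[N:2]1C(C)=O`, has a new five-membered ring of N2, N5, C3, C4 and C8, and both formal charges are gone. C8 now bears N2 as well as its oxygen, and it is a stereocentre.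

Barriers from the separated molecules, in electronic energy, in the gas phase, on geometries optimised at B3LYP-D3(BJ)/def2-SVP. The path computed for this step runs through the endo saddle point. The barrier of this step: 16.0 kcal/mol at B3LYP/def2-SVP; 5.9 kcal/mol at B3LYP-D3(BJ)/def2-SVP; the move, -10.1 kcal/mol. Its class, 97 steps computed alike, has a median of -9.5 kcal/mol for that change, with eight of ten from -10.3 kcal/mol to -8.2 kcal/mol: this step lies inside that span. Add the class's median to a barrier at B3LYP/def2-SVP: in eight of ten or more of these steps the sum lay within 1.3 kcal/mol of the barrier at B3LYP-D3(BJ)/def2-SVP; on a next step of the class allow for as much. If nothing is added, this step's barrier at B3LYP/def2-SVP is 10.1 kcal/mol off the one at B3LYP-D3(BJ)/def2-SVP; the class's median added gives a sum of 6.5 kcal/mol, 0.6 kcal/mol away: within the allowance. This step belongs to the 97 steps counted. On the same geometries the more reliable ωB97M-V/def2-TZVP gives this step a barrier of 14.4 kcal/mol.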